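`C[N-:7][N+:9]#[C:1]C(F)(F)F.CC(C)/[CH:2]=[CH:5]\C`

Notes to self: read the drawing properly before touching any energy. On the left partner, C1 carries the trifluoromethyl group and is drawn with a triple bond to N9. N9 has the formal plus charge, carries no substituent and sits between C1 and N7. N7 has the formal minus charge and a methyl group. So the chain C1, N9, N7 has a substituted atom at each end and an unsubstituted nitrogen in the middle. On the other partner, C2 and C5 are the two alkene carbons, each with one hydrogen. C2 carries the isopropyl group, C5 carries a methyl group, and the two groups are drawn cis.

The step as drawn: `C[N-:7][N+:9]#[C:1]C(F)(F)F.CC(C)/[CH:2]=[CH:5]\C>>CC(C)[C@H:2]1[C:1](C(F)(F)F)=[N:9][N:7](C)[C@H:5]1C`.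

The step drawn here, read from left to right, is a 1,3-dipolar cycloaddition of a nitrile imine to an alkene.

Two bonds form: C1-C2 and N7-C5. The labels matter here. The isopropyl-bearing carbon C2 gets joined to the carbon with the trifluoromethyl group, and the methyl-bearing carbon C5 gets joined to the nitrogen with its own methyl group. C2-C5 drops to a single bond. C1-N9 is drawn triple on the left and double on the right, and N7-N9 is drawn single on both sides. The drawn product is a five-membered ring of C1, C2, C5, N7 and N9, with no formal charges left. In that ring C1 keeps the trifluoromethyl group, N7 keeps its methyl group, and C2 and C5 are ring carbons with one hydrogen each, both drawn as stereocentres.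

That is all the drawing gives me, so on to the path. For the numbers, energies are given in electronic energy at B3LYP-D3(BJ)/def2-SVP in the gas phase and a barrier is counted from the complex of the two partners, unless something else is named. Likewise, by bond order is meant the Wiberg bond order in the IAO basis, by charge the IAO charge. The atoms to watch along the way are C1 with C2, and N7 with C5.

26% into the stretch of the path in which the bonds change, the electronic energy at B3LYP-D3(BJ)/def2-SVP in the gas phase stands at 9.2 kcal/mol above the complex of the two partners; C1-C2 is 2.51 Å long (bond order 0.17), N7-C5 is 2.44 Å long (0.15).

Where does the transition state lie?

The transition state lies at 33% of the stretch of the path in which the bonds change.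

How high is it?

The calculation finds a barrier that comes to 9.6 kcal/mol in electronic energy above the complex of the two partners at B3LYP-D3(BJ)/def2-SVP in the gas phase. Beside it stands a barrier that comes to 12.9 kcal/mol in electronic energy above the complex of the two partners at ωB97M-V/def2-TZVP//B3LYP-D3(BJ)/def2-SVP in the gas phase.

How far have the bond changes come there?

Judged by how far the bond changes have come at the transition state, 23% on average (under 40% early, over 60% late), the transition state is early; the per cent of the stretch says where it lies on the way, which is another measure.

Now C1 with C2 and N7 with C5 once more.

51% into the stretch of the path in which the bonds change, the electronic energy at B3LYP-D3(BJ)/def2-SVP in the gas phase stands at 6.0 kcal/mol above the complex of the two partners; C1-C2 is 2.25 Å long (bond order 0.47), N7-C5 is 2.15 Å long (0.43).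

The path goes on beyond the point at 51% of that stretch: the energy there is still 70.8 kcal/mol above the minimum at the product end of the path.

The step carries a -64.8 kcal/mol reaction energy in electronic energy between the minima at the two ends of the path at B3LYP-D3(BJ)/def2-SVP in the gas phase.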